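One new bond has to be made in `C[C:1]#[N+:5][C-:2](c1ccc(C#N)cc1)[CH:4]=[CH2:8]>>C[C:1]1=[N:5][C:2](c2ccc(C#N)cc2)=[CH:4][CH2:8]1`, and it is C1-C8, which joins the carbon C1, bearing the methyl group, to the methylene end C8 of the vinyl group. No drawn bond breaks outright. The other changes lie in the bonds that remain. C1-N5 is drawn triple on the left and double on the right. C2-C4 rises to a double bond, and C4-C8 drops to a single bond. The reactant is drawn with a formal positive charge on N5 and a formal negative charge on C2, and the product is drawn without formal charges. The aryl ring with its cyano group stays on C2, and the methyl group stays on C1. The product as drawn contains a new five-membered ring. As drawn, from left to right, this step is a 1,5-electrocyclisation of a C-vinyl nitrile ylide.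

How high is the barrier to this step? From which point is it counted, and how does the number respond when the energy method changes on the same geometries? Where does the step end in energy? The level is ωB97M-V/def2-TZVP//B3LYP-D3(BJ)/def2-SVP in the gas phase and the energies are given in electronic energy, unless something else is named; a barrier is counted from the reactant at its lowest located minimum. The climb to the saddle point comes out as an 8.9 kcal/mol barrier in electronic energy above the reactant at its lowest located minimum at ωB97M-V/def2-TZVP//B3LYP-D3(BJ)/def2-SVP in the gas phase. The minimum at the reactant end of the path is a starting point of its own. Taken from there, the saddle point carries an 8.9 kcal/mol barrier in electronic energy above the minimum at the reactant end of the path at ωB97M-V/def2-TZVP//B3LYP-D3(BJ)/def2-SVP in the gas phase.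

The next variable is the energy method. With the saddle point and the minima on both sides kept as optimised at B3LYP-D3(BJ)/def2-SVP, the barrier in electronic energy above the reactant at its lowest located minimum in the gas phase comes to 11.6 kcal/mol at B3LYP-D3(BJ)/def2-SVP, 11.0 kcal/mol at M06-2X/6-31G(d), 10.7 kcal/mol at ωB97X-D/def2-TZVP and 8.9 kcal/mol at ωB97M-V/def2-TZVP. Against the starting value of that series, in electronic energy in the gas phase, the change from B3LYP-D3(BJ)/def2-SVP to M06-2X/6-31G(d)//B3LYP-D3(BJ)/def2-SVP moves the barrier, counted from the reactant at its lowest located minimum, by 0.6 kcal/mol, which counts as about the same. Likewise, in electronic energy in the gas phase, the change from B3LYP-D3(BJ)/def2-SVP to ωB97X-D/def2-TZVP//B3LYP-D3(BJ)/def2-SVP moves the barrier, counted from the reactant at its lowest located minimum, by 0.9 kcal/mol, which counts as about the same.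

The last question is where the step leads. The step has a reaction energy in electronic energy between the minima at the two ends of the path at B3LYP-D3(BJ)/def2-SVP in the gas phase that comes to -42.5 kcal/mol. The same step has a reaction energy in electronic energy between the minima at the two ends of the path at ωB97M-V/def2-TZVP//B3LYP-D3(BJ)/def2-SVP in the gas phase that comes to -52.1 kcal/mol.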